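Question: which bonds change in the step `N#Cc1cccc([N+:9]([CH-:5][CH:2]=[CH2:6])=[CH2:8])c1>>N#Cc1cccc([N:9]2[CH:5]=[CH:2][CH2:6][CH2:8]2)c1`, and what does the calculation give for it?

Answer: as drawn, N9 bears the formal positive charge and three groups: a phenyl ring with a cyano group meta to N9, the methylene end C8, joined to N9 by a double bond, and C5, a carbon with one hydrogen and the formal negative charge. C5 in turn carries the vinyl group, in which C2 has one hydrogen and is joined by a double bond to the methylene end C6. As drawn, from left to right, this step is a 1,5-electrocyclisation of a C-vinyl azomethine ylide.

The reactant is an open chain of five atoms, neutral overall, with C8 and C6 as its two ends. The product is a five-membered ring that contains N9 and all four of those carbons, and it has no formal charges. C8-C6 forms and closes the ring; it is the one new bond, and no bond breaks. N9-C8 drops to a single bond. C2-C6 drops to a single bond as well. C5-C2 rises to a double bond, the one carbon-carbon double bond of the product, with C5 attached to N9. In the ring, C8 and C6 are both methylene carbons.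

Reaction energies are differences between the reactant and the product, each at its lowest located minimum; electronic energies in the gas phase are used throughout; both levels are run on one set of geometries, from B3LYP-D3(BJ)/def2-SVP. The reaction energy of this step is -44.8 kcal/mol at B3LYP-D3(BJ)/def2-SVP, -41.8 kcal/mol at B3LYP-D3(BJ)/def2-TZVP: the reaction energy shifts by +3.0 kcal/mol. Within the class, over 124 counted steps, the median shift is +2.9 kcal/mol, with eight of ten between +2.3 kcal/mol and +3.9 kcal/mol; among those counted, this step lies inside that span. With a further step of this class in hand, the reaction energy at B3LYP-D3(BJ)/def2-TZVP is estimated as the one at B3LYP-D3(BJ)/def2-SVP plus 2.9 kcal/mol, give or take 1.0 kcal/mol, that span's farthest reach from its median; what the margin covers is the shift's spread among the counted steps, not the error of either level. On this step: -44.8 kcal/mol plus 2.9 kcal/mol gives -41.9 kcal/mol, against -41.8 kcal/mol at B3LYP-D3(BJ)/def2-TZVP, a gap of 0.1 kcal/mol, inside the margin.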